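I start with what is drawn. `CO[C:4]1=[CH:9][CH:1]=[CH:3][C@@H:7]1[SiH3:5]` has a five-membered carbon ring with a silyl group on its one saturated carbon. That carbon is C7. Its ring neighbour C4 carries the methoxy group. In `COc1ccc([C:4]2=[CH:9][CH:1]=[CH:3][C@@H:7]2[SiH3:5])cc1` the same C4 carries the 4-methoxyphenyl group. Nothing else differs between the two reactants.

Now I fix the step: `CO[C:4]1=[CH:9][CH:1]=[CH:3][C@@H:7]1[SiH3:5]>>CO[C@@:4]1([SiH3:5])[CH:9]=[CH:1][CH:3]=[CH:7]1`. Si5-C7 breaks and Si5-C4 forms. The silyl group walks from C7 to the neighbouring ring carbon. C4-C9 drops to a single bond and C1-C3 drops to a single bond. C7-C3 rises to a double bond and C9-C1 rises to a double bond. The varied group therefore sits directly on an atom that gains a bond. C4 ends up holding both groups, as in `COC1([SiH3])C=CC=C1` and `COc1ccc(C2([SiH3])C=CC=C2)cc1`.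

Before I touch any energy, I take the forecaster's reading of these structures. The forecaster thought the aryl group would delocalize partial negative charge from C4 into the arene at the transition state. The forecaster reasoned that the oxygen lone pair would stabilize the reactant by donation into the diene. It expected that stabilization to be lost as C4 rehybridized. It reasoned that C4 would be a poor partner for the incoming silicon. It argued that the lone pair would work against anionic character developing in the ring. It expected little compensation from the product. The forecaster concluded that the methoxy member would have the higher barrier.

What follows is electronic energy at ωB97M-V/def2-TZVP on geometries from B3LYP-D3(BJ)/def2-SVP in the gas phase wherever nothing else is named, with each barrier counted from the reactant at its lowest located minimum. Take the direction of the effect. The blind forecast that the 4-methoxyphenyl member would have the lower barrier holds: the barrier in electronic energy above the reactant at its lowest located minimum at ωB97M-V/def2-TZVP//B3LYP-D3(BJ)/def2-SVP in the gas phase for the 4-methoxyphenyl member, 14.4 kcal/mol, is lower than that for the methoxy member, 19.3 kcal/mol. As for the size of the gap, the blind forecast of 3.0 kcal/mol for the gap by which the 4-methoxyphenyl member would lie below the other, both barriers taken in electronic energy above the reactant at its lowest located minimum at ωB97M-V/def2-TZVP//B3LYP-D3(BJ)/def2-SVP in the gas phase, came out 1.9 kcal/mol too small, which counts as a hit. With the 4-methoxyphenyl group on C4, the barrier in electronic energy above the reactant at its lowest located minimum at ωB97M-V/def2-TZVP//B3LYP-D3(BJ)/def2-SVP in the gas phase of the 4-methoxyphenyl member lies 4.9 kcal/mol below that of the methoxy member.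

Next I go to the two transition states. Charges are IAO charges and bond orders are Wiberg bond orders in the IAO basis, at B3LYP-D3(BJ)/def2-SVP. The bonds I ask about are Si5-C4 and Si5-C7, the one forming and the one breaking. The mean share of their change in bond order that the two forming and breaking bonds have made at the transition state of the methoxy member, 60%, is larger than that at the transition state of the 4-methoxyphenyl member, 53%. I place each saddle point on its path: the transition state of the methoxy member is late, and the transition state of the 4-methoxyphenyl member is central.

The varied group stands on C4. I ask for the charge on that atom next. The charge on C4 at the transition state of the methoxy member, 0.09 e, is more positive than that at the transition state of the 4-methoxyphenyl member, -0.10 e. I check the remaining reacting atoms and how evenly the bonds change. The two members are about the same in the charge on Si5, the charge on C7 and the synchronicity, all at the transition state.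

Where does the step end? The reaction energy in electronic energy between the separate, relaxed molecules of the two sides at ωB97M-V/def2-TZVP//B3LYP-D3(BJ)/def2-SVP in the gas phase for the 4-methoxyphenyl member, 5.6 kcal/mol, is lower than that for the methoxy member, 14.1 kcal/mol.

One comparison remains, on the energies from the method that gave the geometries. The barrier in electronic energy above the reactant at its lowest located minimum at B3LYP-D3(BJ)/def2-SVP in the gas phase for the 4-methoxyphenyl member, 17.1 kcal/mol, is lower than that for the methoxy member, 20.9 kcal/mol.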